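Notes to self, one step, followed from the reactant end. Start there, with every bond still as drawn: `C#[C:8][N:4](C)[C-:1]=[NH2+:3]`. N4 is the hub. It carries a methyl group, the ethynyl carbon C8, and C1. C1 is drawn with a negative formal charge and a double bond to N3, which bears two hydrogens and the positive formal charge. C1 has only these two neighbours, N4 and N3.

The product is `C#[C:8]/[C:1](=[N:4]/C)[NH2:3]`. Here C8 sits on C1, and N4 keeps just its methyl group and C1. So the ethynyl group moves from N4 to the neighbouring atom C1. Reading off the drawings: C1-C8 forms, N4-C8 breaks. C1-N3 drops to a single bond, C1-N4 rises to a double bond. The formal charges are gone in the product.

At the saddle point C1, N4 and C8 make a three-membered ring, and N3 stands outside it, attached to C1.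

Questions to carry along. Where do C8 and its two partners stand at the start of the stretch in which the bonds change, and what is the energy there? Do the new bond and the old bond change in one go or one after the other? Where on the stretch does the transition state sit, and how high is it?

Conventions, so I do not mix things up when I reread this: charges are IAO charges and bond orders are Wiberg bond orders in the IAO basis. Also, barriers are counted from the minimum at the reactant end of the path; unless something else is named they are given in electronic energy, in the gas phase, at B3LYP-D3(BJ)/def2-SVP.

Near the start of the stretch, the thing to watch is the distance from C8 to C1 set against its bond to N4: at 1% of the stretch of the path in which the bonds change the electronic energy at B3LYP-D3(BJ)/def2-SVP in the gas phase is 20.3 kcal/mol above the minimum at the reactant end of the path, with C1-C8 at 2.06 Å (bond order 0.09), N4-C8 at 1.37 Å (1.10).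

Next, the saddle point itself. On its position, the transition state comes at 51% of the stretch of the path in which the bonds change. For the height, the path itself shows a 39.7 kcal/mol barrier in electronic energy above the minimum at the reactant end of the path at B3LYP-D3(BJ)/def2-SVP in the gas phase. A single-point energy on the same geometries yields a 45.1 kcal/mol barrier in electronic energy above the minimum at the reactant end of the path at ωB97M-V/def2-TZVP//B3LYP-D3(BJ)/def2-SVP in the gas phase.

Past the top, look at the same two bonds of C8 again, now asking what is left between C8 and N4 and what C8 has with C1: at 74% of the stretch of the path in which the bonds change the electronic energy at B3LYP-D3(BJ)/def2-SVP in the gas phase is 35.9 kcal/mol above the minimum at the reactant end of the path, with C1-C8 at 1.42 Å (bond order 1.08), N4-C8 at 1.67 Å (0.53).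

That leaves the question of sequence for the two bonds at C8. Each bond has its own midpoint on the stretch: C1-C8 reaches half of its change at 37% of the stretch of the path in which the bonds change, and N4-C8 reaches half of its change at 71% of that stretch. The computed verdict on the sequence: along the path C1-C8 changes before N4-C8.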